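The groups around the reacting atoms can be read straight off the drawing: `c1ccc(-c2cc(c(N(C(=O)OC(C)(C)C)C[CH:9]=[CH2:5])[c:7]n2CCCCC)=O)cc1>>[CH:9]1CN(c2[c:7](n(CCCCC)c(cc2=O)-c2ccccc2)[CH2:5]1)C(=O)OC(C)(C)C`. C7 is a ring carbon carrying the unpaired electron, and it sits next to the ring nitrogen with its pentyl chain. Its other neighbour in the ring bears a nitrogen that holds a tert-butyl carbamate group and an allyl group. C5 is the terminal alkene carbon of that allyl group, and C9 is the inner one. A phenyl group and a ring carbonyl lie farther round the ring. C5-C7 forms, C5-C9 drops to a single bond, and in the product the unpaired electron sits on C9. The step is an attack of an aryl radical on an allyl group that makes a six-membered ring.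

The forecaster reasoned that a radical of this kind is very reactive and that turning an alkene pi bond into a strong carbon-carbon sigma bond releases much energy. The transition state should therefore be early, with a small intrinsic barrier. The short tether should add a penalty, since the radical orbital would reach C5 only with difficulty. The forecaster expected a low barrier, somewhat above that of a simple addition between two molecules. An early transition state should leave the forming C5-C7 bond long.

A baseline comes from the alkene, with C5-C9 of length 1.32 Å at the path's start. What do the two bonds look like at the transition state? The computation gives C5-C7 measuring 2.34 Å in the transition structure and a C5-C9 distance of 1.35 Å at the transition state. The guess of 2.31 Å for C5-C7 is 0.03 Å shorter than the calculated value. The finished ring shows C5-C7 at 1.52 Å at the path's end and a C5-C9 distance of 1.49 Å at the product end.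

Now the height of the climb. Barriers start from the reactant-side minimum, as gas-phase electronic energy. The origin of both energies and geometries is OrbMol v2, a neural network potential. The ring closure has a 4.1 kcal/mol barrier. The blind guess of 7.0 kcal/mol for the barrier lies 2.9 kcal/mol over the calculated value. Where does the step end? The calculation arrives at a reaction energy of -34.4 kcal/mol, from the first minimum to the last. A single starting conformer underlies the barrier. The potential approximates ωB97M-V/def2-TZVPD.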